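Let us begin with what the forecaster could see: the two structures, the bonds that change, the level, the medium and the question asked. What it could not see was any number from the calculation. We write the step on the board as it was drawn: `CC[C:3](=[O:6])/[CH:8]=[C:1](/C)[O:4][C:5](=O)OC>>CC/[C:3]([O:6][C:5](=O)OC)=[CH:8]/[C:1](C)=[O:4]`. The step drawn here, read from left to right, is a 1,5-shift of an acyl group between the two oxygens of an enol ester of a 1,3-dicarbonyl compound.

Let us read the left-hand side slowly. C5 is the carbonyl carbon of the methoxycarbonyl group, and it sits on O4. O4 sits on C1, which also carries a methyl group. C1 is doubly bonded to C8, C8 is singly bonded to C3, and C3 carries an ethyl group and the ketone oxygen O6. Now the right-hand side. C5 sits on O6, C3 is doubly bonded to C8, and O4 is the ketone oxygen on C1. So O6-C5 forms and O4-C5 breaks. In the chain between the two oxygens, C3-C8 rises to a double bond and C1-O4 rises to a double bond, while O6-C3 drops to a single bond and C8-C1 drops to a single bond.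

What would someone expect from that drawing alone? The forecaster reasoned that the conjugated chain kept O6 within reach of C5. It reasoned that a carbonate carbon was less electrophilic than a ketone carbon because the second alkoxy group donated into it. It expected a tetrahedral-like transition state that would cost energy. It expected both carbon-oxygen bonds to be stretched at the same moment. The forecaster judged O6 to be a moderately nucleophilic oxygen. It thought the medium would give a polarized transition state no stabilization. The forecaster concluded from these points what the barrier should be. The forecaster reasoned that the two ends differed only in a methyl and an ethyl group. It concluded from that symmetry that the transition state should be central. It pictured O4-C5 and O6-C5 as stretched to the same length at that point.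

Now we turn to the calculation. Unless something else is named, an energy here is a free energy (harmonic, 1 atm) at B3LYP-D3(BJ)/def2-TZVP on geometries from B3LYP-D3(BJ)/def2-SVP in the gas phase, and a barrier is counted from the minimum at the reactant end of the path. How high is the climb? The step has a barrier of 15.2 kcal/mol in free energy (harmonic, 1 atm) above the minimum at the reactant end of the path at B3LYP-D3(BJ)/def2-TZVP//B3LYP-D3(BJ)/def2-SVP in the gas phase. The blind forecast of 26.0 kcal/mol for the barrier in free energy (harmonic, 1 atm) above the minimum at the reactant end of the path at B3LYP-D3(BJ)/def2-TZVP//B3LYP-D3(BJ)/def2-SVP in the gas phase was 10.8 kcal/mol too high. Next comes a reaction energy of 0.0 kcal/mol in free energy (harmonic, 1 atm) between the minima at the two ends of the path at B3LYP-D3(BJ)/def2-TZVP//B3LYP-D3(BJ)/def2-SVP in the gas phase. The path runs in one stage.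

Now the bonds that carry the move. The carbon-oxygen bond that breaks starts out with O4-C5 measuring 1.38 Å at the reactant end of the path, and the one that forms finishes with O6-C5 measuring 1.38 Å at the product end of the path. We go to the top of the path, where the optimised structure has O6-C5 measuring 1.71 Å at the transition state. The forecast of 1.95 Å for O6-C5 was 0.24 Å too long. The partner bond on the other side of C5 has O4-C5 measuring 1.71 Å. The forecast of 1.95 Å for O4-C5 was 0.24 Å too long.

We want one more kind of number on the board. By bond order is meant the Wiberg bond order in the IAO basis, by charge the IAO charge, at B3LYP-D3(BJ)/def2-SVP. Around C5 the calculation shows an O6-C5 bond order of 0.48 at the transition state and an O4-C5 bond order of 0.48. The chain has a C3-C8 bond order of 1.36 and a C8-C1 bond order of 1.36. Its outer bonds have a C1-O4 bond order of 1.38 and an O6-C3 bond order of 1.38.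

Then the charges, each atom at two places on the path. O6 carries -0.44 e on O6 at the reactant end of the path and -0.39 e on O6 at the transition state. O4 carries -0.34 e on O4 at the reactant end of the path and -0.39 e on O4 at the transition state. The carbon in transit, C5, carries 0.67 e on C5 at the reactant end of the path and 0.67 e on C5 at the transition state.

How far has each bond come? O6-C5 stands at 50% of its change in bond order, and O4-C5 stands at 50% of its change in bond order. Along the path O4-C5 and O6-C5 change together, and at the transition state, O4-C5 and O6-C5 are about equally far along. The step has a synchronicity of 1.00 at the transition state. The blind forecast that the transition state would be central holds: the transition state is central.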